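`c1ccc(nc1)/C=C/c1n[nH]c2cc(N[C:2](=O)[CH2:6][C:5](=[O:1])[NH:8][c:3]3[cH:4]c(ccc3F)F)ccc21`

You ask what turns in this molecule, and the rings come first. An indazole holds a pyridine ring on its pyrazole half through an alkene bridge, and its benzene half holds an amide nitrogen. From that nitrogen a chain runs through carbonyl carbon C2 and methylene carbon C6 to carbonyl carbon C5, which ends at N8 and a fluorinated benzene ring. Here is the whole structure: `c1ccc(nc1)/C=C/c1n[nH]c2cc(N[C:2](=O)[CH2:6][C:5](=[O:1])[NH:8][c:3]3[cH:4]c(ccc3F)F)ccc21`. The step is a turn about the bond from carbon to nitrogen of an N-aryl amide. The bond C5-N8 joins two busy atoms: C5 holds O1 and C6, while N8 holds ring carbon C3 and H8. Within that ring, fluorine sits on one neighbour of C3 and on the carbon beyond C4. OrbMol v2 (a neural network potential) provided energies and structures. The drawing leaves several questions open. Which atom faces O1 at each end? Where do C3 and H8 go midway? Does C5-N8 stretch? Does N8 stay in one plane? Do neighbouring bonds join the motion? What does the crossing cost?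

Take the ends first. C3 and H8 trade places: C3 is on the side of O1 in the form it leaves, H8 in the form it reaches. The dihedral angle O1-C5-N8-H8 reads 66° at the saddle, against about 180° in the form it leaves and about 10° in the form it reaches. The torsion angle O1-C5-N8-C3 goes from about 5° through -64° in the transition structure to about 180°. At the transition state C3 and H8 straddle the carbonyl plane and lean toward O1. Now the axis and its nitrogen. C5-N8 is 1.36 Å in the form it leaves, 1.44 Å in the transition structure and 1.36 Å in the form it reaches. The angle sum at N8 is 360° in the form it leaves, about 340° at the transition state and 360° in the form it reaches. C5-C6 is 1.50 Å in the transition structure, against 1.51 Å in the form it leaves and 1.51 Å in the form it reaches. Then look outward along the chain and the ring. The group joined through C6-C5 turns as well, and at the saddle point the dihedral angle C2-C6-C5-O1 comes to 1°; it is about 50° in the form it leaves and about 75° in the form it reaches. N8-C3 turns as well on the way, and the departure from flat about N8-C3 is about 5° in the form it leaves, about 30° in the transition structure and about 40° in the form it reaches.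

Now the energies. Values are gas-phase electronic energy, counted from the first minimum. The path climbs over an 18.2 kcal/mol barrier. The barrier belongs to one starting conformer. Counted from the start, the final form is 2.8 kcal/mol higher, which leaves 15.4 kcal/mol for the reverse step. OrbMol v2 approximates ωB97M-V/def2-TZVPD. All of this describes one path around C5-N8. Just one of the two paths over the top was calculated.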